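`[CH3:3][OH:1].CC(C)C[N:8]=[C:9](C)C`

To get from left to right, H3-C9 and H1-N8 form and H3-C3 and O1-H1 break, in this reaction as drawn: `[CH3:3][OH:1].CC(C)C[N:8]=[C:9](C)C>>[CH2:3]=[O:1].CC(C)C[NH:8][CH:9](C)C`. As drawn, from left to right, this step is an uncatalysed transfer of two hydrogens from an alcohol to an imine.

The alcohol is methanol, `[CH3:3][OH:1]`. Its C3 carries three hydrogens, H3 among them, and is joined to O1, which carries H1. The two hydrogens that travel sit on neighbouring atoms, one on carbon and one on oxygen. The imine, `C[C:9](C)=[N:8]CC(C)C`, has its double bond between C9 and N8, and those are again neighbouring atoms, one carbon and one nitrogen. C9 carries two methyl groups and bears no hydrogen. N8 carries an isobutyl group through that group's methylene carbon and bears no hydrogen either. H3 passes from C3 to C9, carbon to carbon, and H1 passes from O1 to N8, oxygen to nitrogen. C3-O1 rises to a double bond. C9-N8 drops to a single bond. The two methyl groups on C9, the isobutyl group on N8 and the two remaining hydrogens on C3 stay where they are on both sides of the arrow. On the right stands formaldehyde, `[CH2:3]=[O:1]`, with its new carbon-oxygen double bond, and the secondary amine `CC(C)C[NH:8][CH:9](C)C`: C9 now bears the former H3 and has become the middle carbon of an isopropyl group, and N8 now bears the former H1 and links that isopropyl group to the isobutyl group.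

Electronic energies in the gas phase, barriers from the separated molecules; both levels on geometries from B3LYP-D3(BJ)/def2-SVP. This step's barrier reads 17.9 kcal/mol at B3LYP-D3(BJ)/def2-SVP and 28.6 kcal/mol at ωB97M-V/def2-TZVP, a move by +10.7 kcal/mol. Its class, 76 steps computed alike, has a median of +10.8 kcal/mol for that change, with eight of ten from +10.2 kcal/mol to +12.0 kcal/mol: this step lies inside that span. A next step of this class computed alike: its barrier at B3LYP-D3(BJ)/def2-SVP plus the class's median, give or take 1.2 kcal/mol, is what to expect at ωB97M-V/def2-TZVP: it held in eight of ten or more of these steps. For this step too the sum came within the allowance: 28.7 kcal/mol, 0.1 kcal/mol from its barrier at ωB97M-V/def2-TZVP; with nothing added the two barriers lie 10.7 kcal/mol apart; this step is one of the 76 steps counted.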